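Let us begin on the left of the board with `c1ccc([N-:7][N+:4]#[CH:2])cc1`: C2 carries one hydrogen, N7 carries a phenyl group, and N4 stands between them. As drawn, N7 bears the negative formal charge and N4 the positive one. Its partner is `CS(=O)(=O)[C:8](C)=[CH2:9]`: C8 carries a methyl group and a methylsulfonyl group, while C9 is a bare methylene end. We draw the whole step as `c1ccc([N-:7][N+:4]#[CH:2])cc1.CS(=O)(=O)[C:8](C)=[CH2:9]>>CS(=O)(=O)[C@@:8]1(C)[N:7](c2ccccc2)[N:4]=[CH:2][CH2:9]1`. Two bonds have to form, C2-C9 and N7-C8. C9-C8 drops to a single bond. The product is a ring of five atoms, with C8 now bearing the methyl group, the methylsulfonyl group, N7 and C9.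

As drawn, from left to right, this step is a 1,3-dipolar cycloaddition of a nitrile imine to an alkene.

What should these structures lead us to expect? The forecaster reasoned that a high-energy dipole should be eager to react. It reasoned that the sulfonyl group should ease the climb further by polarising the alkene. It thought that the two groups on C8 and the charge to be localised on N7 should add something back. For the reaction energy, the forecaster argued that trading a triple bond and a carbon-carbon pi bond for two new sigma bonds and a carbon-nitrogen double bond should be strongly downhill. It reasoned that the charge-separated dipole should enlarge that release. The forecaster judged that the quaternary centre and the lost conjugation of phenyl with the dipole should trim the gain.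

Now we fix our terms: what follows is electronic energy at ωB97M-V/def2-TZVP on geometries from B3LYP-D3(BJ)/def2-SVP in the gas phase, with each barrier counted from the separated molecules, wherever nothing else is named. The calculation places the saddle point at a barrier of 3.4 kcal/mol at ωB97M-V/def2-TZVP//B3LYP-D3(BJ)/def2-SVP in the gas phase, in electronic energy, above the separated molecules. On the climb itself, the blind forecast of 11.0 kcal/mol for the barrier in electronic energy above the separated molecules at ωB97M-V/def2-TZVP//B3LYP-D3(BJ)/def2-SVP in the gas phase turned out 7.6 kcal/mol too high.

Let us walk through the kinds of energy for this one saddle point. Zero-point energy comes in with a barrier of 4.3 kcal/mol at ωB97M-V/def2-TZVP//B3LYP-D3(BJ)/def2-SVP in the gas phase, in electronic energy with zero-point energy, above the separated molecules. Enthalpy then gives a barrier of 4.0 kcal/mol at ωB97M-V/def2-TZVP//B3LYP-D3(BJ)/def2-SVP in the gas phase, in enthalpy, above the separated molecules.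

The free energy of activation is the gap in free energy between the saddle point and the separated molecules, the quantity that enters the rate constant of the step.

The harmonic treatment brings a barrier of 17.0 kcal/mol at ωB97M-V/def2-TZVP//B3LYP-D3(BJ)/def2-SVP in the gas phase, in free energy (harmonic, 1 atm), above the separated molecules. With the low modes handled differently, we write a barrier of 18.1 kcal/mol at ωB97M-V/def2-TZVP//B3LYP-D3(BJ)/def2-SVP in the gas phase, in free energy (low modes after Grimme, 1 atm), above the separated molecules. A change of standard state leaves us with a barrier of 16.2 kcal/mol at ωB97M-V/def2-TZVP//B3LYP-D3(BJ)/def2-SVP in the gas phase, in free energy (low modes after Grimme, 1 M), above the separated molecules. Its harmonic partner stands at a barrier of 15.1 kcal/mol at ωB97M-V/def2-TZVP//B3LYP-D3(BJ)/def2-SVP in the gas phase, in free energy (harmonic, 1 M), above the separated molecules. For the step as a whole, the barrier, counted from the separated molecules, rises by 12.8 kcal/mol when free energy (low modes after Grimme, 1 M) takes the place of electronic energy at B3LYP-D3(BJ)/def2-SVP in the gas phase.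

Now we follow the path to its end. The path ends with a reaction energy of -58.4 kcal/mol at ωB97M-V/def2-TZVP//B3LYP-D3(BJ)/def2-SVP in the gas phase, in electronic energy, between the minima at the two ends of the path. The geometry level alone gives a reaction energy of -52.6 kcal/mol at B3LYP-D3(BJ)/def2-SVP in the gas phase, in electronic energy, between the minima at the two ends of the path. The full journey spans a reaction energy of -68.5 kcal/mol at ωB97M-V/def2-TZVP//B3LYP-D3(BJ)/def2-SVP in the gas phase, in electronic energy, between the separate, relaxed molecules of the two sides. The blind forecast of -50.0 kcal/mol for the reaction energy in electronic energy between the separate, relaxed molecules of the two sides at ωB97M-V/def2-TZVP//B3LYP-D3(BJ)/def2-SVP in the gas phase turned out 18.5 kcal/mol too high.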